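Student: How high is the barrier for splitting `C=C(CN)C(C)N` into `[CH-]=[NH2+]` and `C=CC(C)N`, and what does the transition state look like?

Let us begin with what a forecaster had in hand and what it lacked. It saw the drawn structures, the list of bonds that change, and the method to be used. It saw no energy, no length and no bond order. Here is the reaction with its labels: `C=[C:5](C(C)N)[CH2:3][NH2:7]>>[NH2+:7]=[CH-:3].C=[CH:5]C(C)N`. As drawn, C3 carries the amino nitrogen N7 and the hydrogen H3, and it is joined to the alkene carbon C5. C3-C5 breaks, C3-H3 breaks, and C5-H3 forms. The hydrogen therefore moves from one carbon to its neighbour while the two carbons part. C3, H3 and C5 make up a three-membered ring at the transition state, and N7 lies outside that ring.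

The forecaster reasoned that a hydrogen bridging two carbons would be poorly bonded to both of them. It expected such a shift across a breaking bond to be costly. The forecaster thought that the amino group on C3 would steady the leaving one-carbon fragment somewhat, but it expected that fragment to stay very high in energy all the same. The aminoethyl group on C5 was thought to be a spectator that would give no help. From all this the forecaster concluded that the barrier should be very high. The forecaster argued further that products lying so high should shape the saddle point in their own image. It therefore expected a late transition state, and it expected C3-C5 to be stretched beyond a normal single bond. The new bond from H3 to C5 should, in the forecaster's view, already be substantially made.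

Now to the calculation, geometry to begin with. The carbon-carbon bond starts with C3-C5 at 1.52 Å at the reactant end of the path. The optimised saddle point has C3-C5 at 2.23 Å at the transition state. On this distance, the forecast of 2.10 Å for C3-C5 came out 0.13 Å too short, which counts as a hit. For the hydrogen, look at both of its partners: C5-H3 at the transition state, 1.41 Å, is longer than C3-H3, 1.23 Å. The blind forecast of 1.35 Å for C5-H3 at the transition state came out 0.06 Å too short, which counts as a hit.

How far have the bonds come at that point? A word on definitions is needed here: the bond orders are of Wiberg's kind, in the IAO basis and the charges are IAO charges, at B3LYP-D3(BJ)/def2-SVP. By that measure, C3-C5 has covered 52% of the way to its product bond order at the transition state, while C5-H3 has covered 35% of the way to its product bond order and C3-H3 has covered 36% of the way to its product bond order. Averaging them, the three forming and breaking bonds have made 41% of their change in bond order on average. As to where the saddle point lies along the way, the blind forecast that the transition state would be late does not hold: this is a central transition state.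

That leaves the energies, and the convention for them comes with it: what follows is electronic energy at M06-2X/def2-TZVP on geometries from B3LYP-D3(BJ)/def2-SVP in the gas phase wherever nothing else is named, with each barrier counted from the minimum at the reactant end of the path. The two fragments lie above the starting amine, with a reaction energy in electronic energy between the minima at the two ends of the path at M06-2X/def2-TZVP//B3LYP-D3(BJ)/def2-SVP in the gas phase that comes to 53.5 kcal/mol. For the climb itself the calculation yields a barrier in electronic energy above the minimum at the reactant end of the path at M06-2X/def2-TZVP//B3LYP-D3(BJ)/def2-SVP in the gas phase that comes to 82.6 kcal/mol. Against this number, the blind forecast of 72.0 kcal/mol for the barrier in electronic energy above the minimum at the reactant end of the path at M06-2X/def2-TZVP//B3LYP-D3(BJ)/def2-SVP in the gas phase came out 10.6 kcal/mol too low.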